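The reaction drawn as `COC(=O)O[C:3](/[CH:5]=[CH:7]/CCC[CH:9]=[CH2:2])=[CH2:8]>>COC(=O)O[C:3]1=[CH:5][C@H:7]2CCC[C@@H:9]2[CH2:2][CH2:8]1` starts from one open chain, and its groups can be read straight off the drawing. C3 carries the oxygen of a methyl carbonate group and stands between a double bond and a single bond: the double bond runs to the methylene end C8, the single bond to C5, where a second double bond begins. C5 bears one hydrogen. C7, at the other end of that second double bond, carries a hydrogen and a tether of three methylene groups. The tether ends at C9, which bears a hydrogen and is double-bonded to the methylene end C2. The chain therefore holds a diene unit over C8, C3, C5 and C7, with the carbonate oxygen on one of its inner carbons, and a terminal alkene over C9 and C2.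

Both units belong to one molecule, so this is an intramolecular Diels-Alder closure and no second partner enters. The ends of the diene unit are C7 and C8, and the ends of the alkene are C9 and C2. Two bonds form: C7-C9 and C8-C2. In the same step, C5-C3 rises to a double bond, and C7-C5, C3-C8 and C9-C2 each drop to a single bond. No bond of the carbonate group stands among those that change. The product as drawn has a six-membered ring fused to a five-membered ring, and the three methylene groups of the tether lie in the five-membered ring. C7 and C9 are stereocentres in the product, each with one hydrogen. The calculation classes the saddle point of this closure as trans.

Each number in a solvent rests on single points at the gas-phase geometries, in electronic energy at B3LYP-D3(BJ)/def2-SVP, and is set against the gas phase; the barrier is counted from the minimum at the reactant end of the path; up to 0.5 kcal/mol counts as about the same. For this closure the calculation finds a barrier of 19.9 kcal/mol in the gas phase. The conductor-like model raises the barrier by 0.1 kcal/mol in acetonitrile and raises it by 0.1 kcal/mol in toluene: both count as about the same as in the gas phase. SMD lowers the barrier by 0.3 kcal/mol in acetonitrile and lowers it by 0.4 kcal/mol in toluene: both count as about the same as in the gas phase. The conductor-like model and SMD lie within 0.5 kcal/mol of each other in the barrier, for each solvent. Charges are IAO charges. The labelled atoms are C8, C3, C5 and C7 of the diene unit and C9 and C2 of the terminal alkene: C7-C9 and C8-C2 form between them, C5-C3 rises to a double bond, and C7-C5, C3-C8 and C9-C2 each drop to a single bond. Signs aside, the labelled atoms bear about as much charge at the transition state as at the reactant end of the path. In every 100 steps computed alike whose labelled atoms bear about as much charge, signs aside, at the transition state, acetonitrile in the conductor-like model lowers the barrier in 46, raises it in 18 and leaves it about the same in 36: this step belongs to the 36 with about the same barrier; in SMD acetonitrile leaves this step's barrier about the same.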